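`COc1c(OC)c(OC)cc(c1)-c1c(-c2[c:8]c(OC[CH:9]=[CH2:3])c(cc2)OC)n[nH]n1`

The bond to be made is C9-C8 in `COc1c(OC)c(OC)cc(c1)-c1c(-c2[c:8]c(OC[CH:9]=[CH2:3])c(cc2)OC)n[nH]n1>>n1c(c(-c2[c:8]3[C@H:9](COc3c(OC)cc2)[CH2:3])n[nH]1)-c1cc(c(c(c1)OC)OC)OC`. No bond has to break outright as drawn, and C3-C9 becomes a single bond. What happens here is a closure of a five-membered ring by an aryl radical at an allyl group. The unlabelled structures show the radical centres: `n1[nH]nc(-c2cc(c(OC)c(OC)c2)OC)c1-c1[c:8]c(c(OC)cc1)OC[CH:9]=[CH2:3]` has it on the aryl carbon C8, and `n1c(-c2cc(OC)c(c(OC)c2)OC)c(n[nH]1)-c1ccc(c2OC[C@@H:9]([c:8]12)[CH2:3])OC` has it on the methylene carbon C3. C8 has two ring neighbours, the carbon bearing the allyloxy oxygen and the carbon bearing the triazole ring. That triazole carries a trimethoxyphenyl group on its adjacent carbon, and a methoxy group stands on the ring carbon next to the allyloxy-bearing one. From the oxygen, the chain runs through a methylene group to C9, the inner alkene carbon, which bears one hydrogen. C3 is the terminal alkene carbon. Attack at C9 closes the ring through the oxygen and its methylene group, and C3 stays outside that ring. How far apart are C9 and C8 in the transition state? And how much has C3-C9 stretched there? The computed structure has C9-C8 at 2.36 Å at the saddle and C3-C9 at 1.34 Å in the transition state. The alkene shows C3-C9 of length 1.32 Å at the reactant end of the path. The new ring and its exocyclic methylene carbon carry C9-C8 at 1.52 Å at the path's product end and C3-C9 at 1.49 Å at the path's product end. How high is the climb to the transition state, and where does the step finish? For the energies, the measure is gas-phase electronic energy, from the starting minimum. Both geometries and energies rest on OrbMol v2 (a neural network potential). The ring closure has a 3.0 kcal/mol barrier. For the whole step, the calculation shows a -35.2 kcal/mol reaction energy between the path's two minima. The path started from one initial conformer. The potential was fitted to ωB97M-V in def2-TZVPD.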